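Student: If this small ring throws out carbon monoxide, how do the two ring bonds to the carbonyl carbon go, and how high is the climb?

Tutor: Start with what the drawing tells you. The reactant `C[N:7]1[CH2:8][C:2](=[O:1])[CH2:6]1` is a ring of four atoms. C2 carries the oxygen O1 as a carbonyl group. On either side of C2 sits a methylene group, C8 and C6, and both methylene groups are bonded to the same nitrogen, N7, which also bears a methyl group. The products are `[O+:1]#[C-:2]` and `C[N+:7]([CH2-:8])=[CH2:6]`. To get there, C8-C2 breaks and C2-C6 breaks, and no new bond is drawn between atoms that were apart. The two methylene carbons have the same neighbours, so the drawing gives no way to tell one side of the ring from the other.

What would one expect from that alone? A forecaster who saw only the structures reasoned that the two methylene groups are equivalent and that nothing biases one side. It therefore expected the two carbon-carbon bonds to lengthen in step. The forecaster saw no cause for a stepwise opening, so the path should run as a single event over one transition state. The forecaster judged the step to be uphill, since a high-energy dipole would have to be made from a closed-shell ketone. From this it expected a late transition state. On the height, the forecaster thought that opening the small ring should ease the cost, but that breaking two carbon-carbon bonds at once would still be expensive.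

Now walk along the path. Two conventions come before the numbers. On bonds, by bond order is meant the Wiberg bond order in the IAO basis. On energies, unless something else is named, an energy here is an electronic energy at B3LYP-D3(BJ)/def2-SVP in the gas phase, and a barrier is counted from the minimum at the reactant end of the path.

Look at the two ring bonds to C2 on the way up, and compare their lengths and bond orders side by side. 27% into the stretch of the path in which the bonds change, the electronic energy at B3LYP-D3(BJ)/def2-SVP in the gas phase stands at 30.3 kcal/mol above the minimum at the reactant end of the path; C8-C2 is 1.87 Å long (bond order 0.71), C2-C6 is 1.86 Å long (0.71).

Next, where does the top of the path stand? In the calculation, the transition state lies at 51% of the stretch of the path in which the bonds change. At that place, C8-C2 and C2-C6 are about equally far along at the transition state. The height of the top comes out of the calculation as a 38.3 kcal/mol barrier in electronic energy above the minimum at the reactant end of the path at B3LYP-D3(BJ)/def2-SVP in the gas phase. With the energy taken again on the same geometries, the calculation gives a 41.2 kcal/mol barrier in electronic energy above the minimum at the reactant end of the path at ωB97M-V/def2-TZVP//B3LYP-D3(BJ)/def2-SVP in the gas phase.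

Beyond the top, keep your eye on the same two bonds and on what is left of them as carbon monoxide moves off. 75% into the stretch of the path in which the bonds change, the electronic energy at B3LYP-D3(BJ)/def2-SVP in the gas phase stands at 34.7 kcal/mol above the minimum at the reactant end of the path; C8-C2 is 2.37 Å long (bond order 0.22), C2-C6 is 2.37 Å long (0.22).

Student: And how did the forecaster's guesses come out?

Tutor: Take them one at a time. On the sequence of the two bonds: the blind forecast that the two bonds would change together along the path holds: along the path C8-C2 and C2-C6 change together. On the course of the path: the forecast that the path would run in one stage holds: along the path the bonds change in one stage. On the place of the transition state: the forecast that the transition state would be late does not hold: judged by how far the bond changes have come, the transition state is central. On the height of the climb: the blind forecast of 42.0 kcal/mol for the barrier in electronic energy above the minimum at the reactant end of the path at B3LYP-D3(BJ)/def2-SVP in the gas phase came out 3.7 kcal/mol too high.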